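I look at what is drawn: `[CH:2]#[N+:6][S-:9].c1coc([C:5]2=[CH:8]CCCC2)n1>>c1coc([C@@:5]23CCCC[C@@H:8]2[CH:2]=[N:6][S:9]3)n1`. C5 carries the oxazole ring and belongs to the cyclohexene ring. C8 is its doubly bonded neighbour and carries one hydrogen. In the other molecule, C2 carries one hydrogen. N6 stands between C2 and S9, so C2 and S9 are the two ends of a three-atom chain. The new bonds are C2-C8 and S9-C5. C8-C5 drops to a single bond, and C2-N6 drops from a triple to a double bond. The product has a five-membered ring fused to the six-membered ring.

As drawn, from left to right, this step is a 1,3-dipolar cycloaddition of a nitrile sulfide to an alkene.

Now I ask what one would expect from these structures. The forecaster reasoned that a small frontier-orbital gap would make this dipole reactive. It judged that the trisubstituted alkene would add some cost. It expected a further cost from making the fully substituted carbon at C5. It also expected the loss of conjugation between the alkene and the oxazole to cost something. For the overall energy, the forecaster reasoned that new sigma bonds would replace pi bonds and release energy. It thought the carbon-sulfur bond would be relatively weak. It assumed that a strongly stabilized dipole would have less energy to release. The quaternary centre and the lost conjugation should temper the release further.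

I need a fixed convention before I take any energy. Barriers are counted from the separated molecules; unless something else is named they are given in electronic energy, in the gas phase, at ωB97M-V/def2-TZVP//B3LYP-D3(BJ)/def2-SVP.

The calculation gives a 10.9 kcal/mol barrier in electronic energy above the separated molecules at ωB97M-V/def2-TZVP//B3LYP-D3(BJ)/def2-SVP in the gas phase. The blind forecast of 11.0 kcal/mol for the barrier in electronic energy above the separated molecules at ωB97M-V/def2-TZVP//B3LYP-D3(BJ)/def2-SVP in the gas phase came out 0.1 kcal/mol too high, which counts as a hit.

I commit to that number as my starting point and move to the other kinds of energy. With zero-point energy I reach a 12.1 kcal/mol barrier in electronic energy with zero-point energy above the separated molecules at ωB97M-V/def2-TZVP//B3LYP-D3(BJ)/def2-SVP in the gas phase.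

The next quantity is the energy of the saddle point above the reactants once zero-point energy, thermal motion and the pressure-volume term are included.

For enthalpy I write down an 11.4 kcal/mol barrier in enthalpy above the separated molecules at ωB97M-V/def2-TZVP//B3LYP-D3(BJ)/def2-SVP in the gas phase. Going from electronic energy to enthalpy at B3LYP-D3(BJ)/def2-SVP in the gas phase moves the barrier, counted from the separated molecules, by 0.5 kcal/mol, which counts as about the same.

Free energy is my next stop, in the harmonic treatment. There I find a 23.2 kcal/mol barrier in free energy (harmonic, 1 atm) above the separated molecules at ωB97M-V/def2-TZVP//B3LYP-D3(BJ)/def2-SVP in the gas phase. Then I treat the low modes after Grimme. That gives a 23.8 kcal/mol barrier in free energy (low modes after Grimme, 1 atm) above the separated molecules at ωB97M-V/def2-TZVP//B3LYP-D3(BJ)/def2-SVP in the gas phase.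

The standard state is my remaining switch. The harmonic treatment now gives a 21.3 kcal/mol barrier in free energy (harmonic, 1 M) above the separated molecules at ωB97M-V/def2-TZVP//B3LYP-D3(BJ)/def2-SVP in the gas phase. With the low modes after Grimme I land on a 21.9 kcal/mol barrier in free energy (low modes after Grimme, 1 M) above the separated molecules at ωB97M-V/def2-TZVP//B3LYP-D3(BJ)/def2-SVP in the gas phase. Going from electronic energy to free energy (low modes after Grimme, 1 M) at B3LYP-D3(BJ)/def2-SVP in the gas phase raises the barrier, counted from the separated molecules, by 11.0 kcal/mol.

I turn to where the step leads. The path has a reaction energy in electronic energy between the minima at the two ends of the path at B3LYP-D3(BJ)/def2-SVP in the gas phase that comes to -29.0 kcal/mol. Its ends also carry a reaction energy in electronic energy between the minima at the two ends of the path at ωB97M-V/def2-TZVP//B3LYP-D3(BJ)/def2-SVP in the gas phase that comes to -39.7 kcal/mol. The two sides have a reaction energy in electronic energy between the separate, relaxed molecules of the two sides at ωB97M-V/def2-TZVP//B3LYP-D3(BJ)/def2-SVP in the gas phase that comes to -48.4 kcal/mol. The blind forecast of -38.0 kcal/mol for the reaction energy in electronic energy between the separate, relaxed molecules of the two sides at ωB97M-V/def2-TZVP//B3LYP-D3(BJ)/def2-SVP in the gas phase came out 10.4 kcal/mol too high.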